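Bonds to make and break in `[H]/N=[C:6](\C)[NH:5]/[C:3](C)=[CH:7]/C>>[H]/N=[C:6](\C)[CH:7](C)/[C:3](C)=[N:5]/[H]`: C6-C7 and N5-C6. The bonds that change in this step: a carbon-carbon bond forms, a carbon-nitrogen bond breaks, a carbon-nitrogen single bond becomes a double bond and a carbon-carbon double bond becomes a single bond; the members of its class, steps that start from one molecule, drawn from two public data sets and recomputed here, share this pattern. For the class it counts which bonds change and which of them share an atom, nothing else in the molecule; no member has more than 10 non-hydrogen atoms.

The reactant is an open chain with N5 inside it. N5 carries one hydrogen and links two carbons, C3 and C6. C6 bears a methyl group and a double bond to an unlabelled nitrogen, which carries one hydrogen of its own. C3 bears a methyl group and a double bond to C7. C7 bears one hydrogen and a methyl group.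

In this one step, N5-C6 breaks and C6-C7 forms, while N5-C3 rises to a double bond and C3-C7 drops to a single bond. At the saddle point, C3, N5, C6 and C7 make up a ring of four atoms.

The product is again an open chain, and what is new in it is the bond C6-C7 and the double bond N5-C3. C7 now bears C3, C6, a methyl group and one hydrogen. C6 bears C7 in place of N5. N5 is now a chain end, bonded to C3 and to its one hydrogen.

Both barriers count from the minimum at the reactant end of the path, at B3LYP-D3(BJ)/def2-SVP in the gas phase, with geometries and harmonic frequencies of that level; in this class one molecule passes through the saddle point. At absolute zero the vibrations still hold energy, the zero-point energy; its change up to the saddle point corrects the electronic barrier. For this step the calculation gives 62.5 kcal/mol in electronic energy and 60.0 kcal/mol with zero-point energy: its correction is -2.5 kcal/mol. The class is counted over 194 steps: their median correction is -2.3 kcal/mol, and four in five of them fall between -3.1 kcal/mol and -1.6 kcal/mol; the step told here lies inside that range. An estimate for a further step of the class: its electronic barrier with 2.3 kcal/mol taken off, give or take 0.8 kcal/mol; at least four counted steps in five bear that out. On this step the rule predicts 60.2 kcal/mol, the calculation finds 60.0 kcal/mol, 0.2 kcal/mol away, inside the margin.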